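In `O=[C:8]=[C:2](Cl)Cl.CC(C)(c1ccco1)[C:1]#[CH:7]>>CC(C)(c1ccco1)[C:1]1=[CH:7][C:2](Cl)(Cl)[C:8]1=O` the bonds to make are C2-C7 and C8-C1, and no bond breaks outright. The step drawn here, read from left to right, is a [2+2] cycloaddition of a ketene with an alkyne to a cyclobutenone. The left side holds two molecules. The ketene `O=[C:8]=[C:2](Cl)Cl` has its central carbon, C8, doubly bonded to oxygen and to C2, and C2 carries two chlorines. The alkyne `[CH:7]#[C:1]C(C)(C)c1ccco1` has its triple bond, C1-C7, at the end of the chain. C7 is the end that carries a hydrogen. C1 carries a carbon with two methyl groups and a furan ring, attached through the furan carbon next to the ring oxygen. The right side holds one molecule, the cyclobutenone `CC(C)([C:1]1=[CH:7][C:2](Cl)(Cl)[C:8]1=O)c1ccco1`, and its new ring has four atoms. Going round that ring from the alkyne part, the atoms are C1, C7, C2 and C8. The new bond C2-C7 joins the chlorine-bearing carbon of the ketene to the hydrogen-bearing end of the alkyne. The new bond C8-C1 joins the carbon that bears oxygen to the alkyne carbon that bears the side chain. C2-C8, a double bond in the ketene, drops to a single bond. C1-C7, a triple bond in the alkyne, stands as a double bond on the product side. The side chain on C1 therefore lies next to the ring ketone, and the two chlorines on C2 lie next to the ring hydrogen on C7. Throughout this class two molecules become one; the level is B3LYP-D3(BJ)/def2-SVP in the gas phase, for geometries and harmonic frequencies too; both reaction energies are differences between the separate, relaxed molecules of the two sides, product side less reactant side; each species counts as an ideal gas at 1 atm, 298.15 K; what is called the entropy term is minus the temperature times the change of entropy: plus where entropy is lost, minus where it is gained. This step's reaction energy is -59.3 kcal/mol in electronic energy and -43.0 kcal/mol in free energy: a correction of +16.3 kcal/mol. +13.6 kcal/mol is the entropy term by itself: two freely moving molecules have become one, which trades translation and rotation for vibration; zero-point energy and thermal enthalpy make up the other +2.7 kcal/mol of the correction. Class aside, over 30,148 computed steps in which two molecules become one, none larger than 28 non-hydrogen atoms, the median correction is +18.1 kcal/mol, four in five from +16.0 kcal/mol to +19.8 kcal/mol; for a step whose class is not counted, that gives the rule by the count of molecules: electronic reaction energy plus 18.1 kcal/mol, margin 2.1 kcal/mol. That count is mostly of cycloadditions, though, and a whole class of any kind can lie outside its margin, often at about 15 kcal/mol. Narrowed to this class (108 counted steps) the median correction is +16.4 kcal/mol and four in five fall between +15.1 kcal/mol and +18.1 kcal/mol; this step lies inside that range. To estimate the reaction energy in free energy of a further step of this class, add 16.4 kcal/mol to its electronic reaction energy and allow a margin of 1.7 kcal/mol (how far that range reaches from its median: at least four in five of the counted steps stay within that margin); what the margin covers is the correction's spread, not the error of a reaction energy. Here the rule by the count of molecules yields -41.2 kcal/mol and the calculation -43.0 kcal/mol: a gap of 1.8 kcal/mol, inside that rule's margin of 2.1 kcal/mol. With the class's median instead, -59.3 kcal/mol plus 16.4 kcal/mol makes -42.9 kcal/mol, 0.1 kcal/mol away from the computed -43.0 kcal/mol, inside the class's margin of 1.7 kcal/mol; here the class's rule comes nearer.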